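`O=[C:8]([N:5]=[N+:2]=[N-:1])[C:4]1(c2ccc(Cl)cc2)CC1>>[N:1]#[N:2].O=[C:8]=[N:5][C:4]1(c2ccc(Cl)cc2)CC1`

`COC[C:4]1([C:8](=O)[N:5]=[N+:2]=[N-:1])CC1>>COC[C:4]1([N:5]=[C:8]=O)CC1.[N:2]#[N:1]`

The pair shown is made of two reactions of a single class: from left to right as drawn, a Curtius rearrangement each time.

The single change between the two: the group on C4, 4-chlorophenyl in the 4-chlorophenyl member, methoxymethyl in the methoxymethyl member. Left-hand side of each reaction: one molecule, an acyl azide. Its C4 belongs to a three-membered carbon ring and also carries C8, the carbonyl carbon. C8 holds N5, and N5 starts the azide chain of N5, N2 and N1, with a formal plus charge on N2 and a formal minus charge on N1. Right-hand side of each: two molecules, dinitrogen made of N1 and N2, and an isocyanate in which C4 holds N5 and N5 holds C8 with its oxygen, with no formal charges anywhere. The bond changes are the same for both members. New on the right: the C4-N5 bond. Gone from the left: the C4-C8 bond and the N5-N2 bond. C8-N5 is drawn single on the left and double on the right; N2-N1 is drawn double on the left and triple on the right. Now the varied group. In both members, on both sides, it is bonded directly to C4, an atom whose bonds change. In the 4-chlorophenyl member the atom attached to C4 is a carbon of the benzene ring, with chlorine on that ring's para carbon; in the methoxymethyl member it is a methylene carbon, which carries the methoxy oxygen.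

A difference of 1.0 kcal/mol or less is too close to call; above that, the lower reaction energy is the more negative or less positive one; the level B3LYP-D3(BJ)/def2-SVP and electronic energy are common to the four reaction energies; one definition serves both members: right-hand side less left-hand side, taken between the separate, relaxed molecules of the two sides; the four numbers rest on the structures optimised in the gas phase.

In the gas phase the 4-chlorophenyl member shows a reaction energy of -40.8 kcal/mol, the methoxymethyl member one of -41.7 kcal/mol: too close to call, the difference being 0.9 kcal/mol.

Taken in a conductor-like polarizable continuum model of toluene, the reaction energy is -40.2 kcal/mol in the 4-chlorophenyl member's case and -42.1 kcal/mol in the methoxymethyl member's; the difference comes to 1.9 kcal/mol, and the lower value belongs to the methoxymethyl member.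

The methoxymethyl member's reaction energy less the 4-chlorophenyl member's equals the energy of an exchange on paper, in which the methoxymethyl member's reaction runs forwards and the 4-chlorophenyl member's backwards.

The 4-chlorophenyl member's reaction energy shifts by +0.6 kcal/mol between the gas phase and the conductor-like model of toluene; the methoxymethyl member's shifts by -0.4 kcal/mol: the difference goes from -0.9 kcal/mol to -1.9 kcal/mol, a change of 1.0 kcal/mol.

For 297 pairs from 203 reactions of the class, signs aside, the median is 0.3 kcal/mol for a reaction energy's shift and 0.2 kcal/mol for a difference's change, and 0.5 kcal/mol bounds the change in eight pairs out of ten; a lower member is named in the gas phase in 148 pairs; in the conductor-like model of toluene that member stays lower in 139, gives way in none, and the call is too close in 9; this pair was itself counted.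

On a further pair from this class, the difference in the conductor-like model of toluene can be put equal to the one in the gas phase, a rule that is off by 0.5 kcal/mol or less eight times out of ten; in 139 of the 148 ranked pairs the lower member stays the same; one reaction energy alone shifts by 0.3 kcal/mol in the median, more than the 0.2 kcal/mol of a difference but short of double; the counts compare one setting with the other and give no verdict on the continuum model.

The rule, applied to this pair, misses by 1.0 kcal/mol, outside the 0.5 kcal/mol allowed; in the gas phase no lower member can be named, while in the conductor-like model of toluene the methoxymethyl member lies lower.

How often such an estimate holds was counted on some computed cases of the class; for further cases it may hold less often.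

With the geometries unchanged, a better level, ωB97M-V/def2-TZVP, gives gas-phase reaction energies of -50.0 kcal/mol for the 4-chlorophenyl member and -51.2 kcal/mol for the methoxymethyl member.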